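`C[C:2](C)=[C:3](N)N[CH:8]=[O:7]`

Which bonds must be made and broken among C2, C3, C8 and O7 in `C[C:2](C)=[C:3](N)N[CH:8]=[O:7]>>C[C:2]1(C)[O:7][CH:8]2N[C:3]21N`, and where does the barrier of this step lie among its like?

A class here gathers steps in which the same bonds change; in this step a carbon-carbon bond forms, a carbon-oxygen bond forms, a carbon-carbon double bond becomes a single bond and a carbon-oxygen double bond becomes a single bond; its fellow members are steps that start from one molecule, from a public data set, recomputed here. The sorting looks at the changing bonds and at which of them share an atom, at nothing beyond in the molecule; the members hold up to 9 non-hydrogen atoms.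

C3-C8 and C2-O7 are the two bonds to be made. C3-C2 drops to a single bond and C8-O7 drops to a single bond, and no bond breaks. The reactant is an open-chain molecule with no ring. C2 carries two methyl groups and is joined by its double bond to C3. C3 carries an amino group and a second nitrogen, which bears one hydrogen. That nitrogen links C3 to C8, the carbon of a formyl group, which bears one hydrogen and holds O7 by its double bond. C3 and C8 stand one nitrogen apart, and C2 and O7 are the two ends of the five-atom chain through that nitrogen. At the saddle point the reacting atoms form a ring of four atoms. The product is a bicyclic molecule: a four-membered ring of C2, O7, C8 and C3 and a three-membered ring of C3, the second nitrogen and C8 share C3-C8. O7 is now an ether oxygen between C2 and C8. C2 keeps its two methyl groups, and C3 keeps its amino group.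

On geometries from B3LYP-D3(BJ)/def2-SVP throughout: electronic energies in the gas phase, with barriers from the minimum at the reactant end of the path. This step's barrier is 93.0 kcal/mol at B3LYP/def2-SVP and 91.8 kcal/mol at B3LYP-D3(BJ)/def2-SVP: it moves by -1.2 kcal/mol. The class's own record, 118 steps computed alike: a median move of -0.4 kcal/mol, eight of ten from -0.9 kcal/mol to +0.4 kcal/mol: this step lies under the lower end of that span. The class's median move is small, -0.4 kcal/mol, so it is the allowance that counts; take the barrier at B3LYP/def2-SVP of a next step computed alike and add the median of its class; the barrier at B3LYP-D3(BJ)/def2-SVP should lie within 0.8 kcal/mol of that: of the steps counted, eight of ten or more bear that out. If nothing is added, this step's barrier at B3LYP/def2-SVP is 1.2 kcal/mol off the one at B3LYP-D3(BJ)/def2-SVP; with the median added the sum reads 92.6 kcal/mol and misses by 0.8 kcal/mol: within the allowance; that allowance is the span's longer side from the median: a step can lie beyond the end nearer the median and within the allowance. This step belongs to the 118 steps counted.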